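`C[C@H:3]1[CH:4]=[C:1](c2ccccc2Cl)[CH2:9][N:7]=[N:5]1`

Reading the drawing: a methyl group and one hydrogen stand on C3, a stereocentre, an ortho-chlorophenyl group stands on C1, and C9 is a methylene carbon, all in `C[C@H:3]1[CH:4]=[C:1](c2ccccc2Cl)[CH2:9][N:7]=[N:5]1>>C/[CH:3]=[CH:4]/[C:1](c1ccccc1Cl)=[CH2:9].[N:7]#[N:5]`. As drawn, from left to right, this step is a retro-Diels-Alder loss of dinitrogen from a 3,6-dihydropyridazine to a diene. The reactant `C[C@H:3]1[CH:4]=[C:1](c2ccccc2Cl)[CH2:9][N:7]=[N:5]1` is a six-membered ring of four carbons and two nitrogens, running C3, C4, C1, C9, N7, N5 and closing back on C3. It holds two double bonds: C4-C1 between carbons and N7-N5 between the nitrogens. C3 and C9 are the two ring carbons bonded to nitrogen, one on each nitrogen. The product side has two molecules. One is the open-chain diene `[CH2:9]=[C:1](/[CH:4]=[CH:3]/C)c1ccccc1Cl`, with its ends at C3 and C9. The other is dinitrogen, `[N:7]#[N:5]`, made of N5 and N7. Two bonds break, C3-N5 and C9-N7, and no new bond joins atoms that were apart on the reactant side. C3-C4 rises to a double bond, C1-C9 rises to a double bond, and C4-C1 drops to a single bond. N7-N5, double in the ring, is a triple bond in the product. The new C3-C4 double bond is drawn trans, and the stereocentre at C3 is gone on the product side. Energies, geometries and harmonic frequencies alike come from B3LYP-D3(BJ)/def2-SVP, gas phase; in this class one molecule becomes two; the two reaction energies told here are taken between the separate, relaxed molecules of the two sides, as the product side's energy less the reactant side's; free energies are for ideal gases at 298.15 K, each species at 1 atm. This step's reaction energy: -30.4 kcal/mol in electronic energy, -45.8 kcal/mol in free energy; the correction is -15.4 kcal/mol. The entropy term alone comes to -13.0 kcal/mol: two molecules move and turn freely where one did, and what was vibration is now free motion; the rest of the correction, -2.4 kcal/mol, is zero-point energy and thermal enthalpy. Class aside, over 8,144 computed steps in which one molecule becomes two, none larger than 24 non-hydrogen atoms, the median correction is -15.1 kcal/mol, four in five from -17.1 kcal/mol to -13.3 kcal/mol; for a step whose class is not counted, that gives: electronic reaction energy less 15.1 kcal/mol, margin 2.0 kcal/mol. The margin is too narrow for some kinds of splitting, though, which take off about 18 kcal/mol. For the 345 steps counted in this class alone the correction has a median of -14.8 kcal/mol and spans -15.4 kcal/mol to -14.1 kcal/mol in four cases of five; the step told here stands at the lower end of that range. To estimate the reaction energy in free energy of a further step of this class, take 14.8 kcal/mol off its electronic reaction energy and allow 0.7 kcal/mol, that range's farthest reach from its median; it is the correction's spread that the margin measures: how accurate the reaction energy is at this level is another matter. This step by the coarser rule: -45.5 kcal/mol, against -45.8 kcal/mol from the calculation, a gap of 0.3 kcal/mol, inside that rule's margin of 2.0 kcal/mol. The class's rule, worked likewise: -30.4 kcal/mol less 14.8 kcal/mol gives -45.2 kcal/mol, 0.6 kcal/mol from the computed -45.8 kcal/mol, inside the class's margin of 0.7 kcal/mol; the nearer estimate is the coarser one. This step's electronic reaction energy is better taken from ωB97M-V/def2-TZVP, which on the same geometries gives -35.4 kcal/mol.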